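Reading the groups off `O=[C:4]=[CH2:9].O=[C:1]=[CH2:3]>>O=[C:4]1[CH2:9][C:1](=O)[CH2:3]1`: C4 and C1 each carry a doubly bonded oxygen; C9 and C3 are methylene ends with two hydrogens each. As drawn, from left to right, this step is a [2+2] cycloaddition of two ketenes to a cyclobutane-1,3-dione. Left side: two molecules of the same ketene, `O=[C:4]=[CH2:9]` and `O=[C:1]=[CH2:3]`. In each, one carbon is double-bonded to both the oxygen and the methylene end: C4 to C9, C1 to C3. Right side: a single molecule, `O=[C:4]1[CH2:9][C:1](=O)[CH2:3]1`, a four-membered carbon ring with two ketone groups. New on the product side are C9-C1 and C4-C3, and each joins the methylene end of one ketene to the carbonyl carbon of the other. C9-C4 drops to a single bond; C3-C1 drops to a single bond. The ring runs C4, C9, C1, C3, with the carbonyl carbons C4 and C1 opposite each other and the methylene carbons C9 and C3 opposite each other. Both levels are run on one set of geometries, from B3LYP-D3(BJ)/def2-SVP; by reaction energy is meant the difference between the separate, relaxed molecules of the two sides; electronic energies in the gas phase are used throughout. For this step the calculation gives a reaction energy of -24.3 kcal/mol at B3LYP-D3(BJ)/def2-SVP and of -17.8 kcal/mol at B3LYP-D3(BJ)/def2-TZVP; the shift is +6.5 kcal/mol. For this class (52 counted steps), the shift has its median at +6.9 kcal/mol; +6.0 kcal/mol to +8.0 kcal/mol holds eight of ten; this step, one of those counted, lies inside that span. As to a further step of the class, the estimate of the reaction energy at B3LYP-D3(BJ)/def2-TZVP is the value at B3LYP-D3(BJ)/def2-SVP plus 6.9 kcal/mol, allowing 1.1 kcal/mol (how far that span reaches from its median); the margin is on the shift between the two levels alone, not on how accurate either level is. Worked on this step, -24.3 kcal/mol plus 6.9 kcal/mol makes -17.4 kcal/mol; the value computed at B3LYP-D3(BJ)/def2-TZVP is -17.8 kcal/mol; the two values lie 0.4 kcal/mol apart, inside the margin. With the geometries unchanged, a better level, ωB97M-V/def2-TZVP, gives this step a reaction energy of -23.2 kcal/mol.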